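Let us start with what stays the same in both reactions. We draw the nitro member on the board as `O=[N+]([O-])c1ccc[c:8]2c1[c:4]([C:6](=[O:1])[O-:2])[n:9][o:5]2>>[O:1]=[C:6]=[O:2].O=[N+]([O-])c1ccc[c:8]([O-:5])c1[C:4]#[N:9]`, and beside it we put the reactant of the tert-butyl member, `CC(C)(C)c1ccc[c:8]2[o:5][n:9][c:4]([C:6](=[O:1])[O-:2])c12`. In each, a six-membered carbon ring is fused to a five-membered ring that holds one nitrogen and one oxygen, bonded to each other. The carboxylate sits on C4, the ring carbon bonded to N9, and O5 links N9 to C8. Two bonds break, C6-C4 and N9-O5: carbon dioxide leaves, the five-membered ring opens, C4 and N9 end up as the cyano group, and O5 stays on C8 as a negatively charged oxygen.

What we change is one group, nitro in one member and tert-butyl in the other. It stands on a ring carbon that gains and loses no bond. That carbon is bonded to the fusion carbon that carries C4 and C8. The change therefore sits with one atom between it and the reacting atoms.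

What does a change at that distance do to the barrier? Does it reach both breaking bonds at the saddle point, or one of them? And what charge do we find on C4 and N9 there?

For all the energies from here on, the level is ωB97M-V/def2-TZVP//B3LYP-D3(BJ)/ma-def2-SVP (with p functions on hydrogen) in a conductor-like polarizable continuum model of acetonitrile and the energies are given in electronic energy, unless something else is named; a barrier is counted from the reactant at its lowest located minimum; the geometries were optimised in that medium too. Turning to the two barriers in the calculation, from the nitro member to the tert-butyl member the barrier in electronic energy above the reactant at its lowest located minimum at ωB97M-V/def2-TZVP//B3LYP-D3(BJ)/ma-def2-SVP (with p functions on hydrogen) in a conductor-like polarizable continuum model of acetonitrile goes up by 2.4 kcal/mol, from 26.5 kcal/mol to 28.9 kcal/mol.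

Now we put the two transition states side by side on the board. As for their place on the path, the transition state is central in both members. We take C6-C4 now, the bond that ties the carboxylate to the ring. C6-C4 at the transition state of the tert-butyl member, 1.99 Å, is longer than that bond at the transition state of the nitro member, 1.87 Å. Then comes N9-O5, the bond inside the five-membered ring. N9-O5 at the transition state of the nitro member, 2.00 Å, is longer than that bond at the transition state of the tert-butyl member, 1.93 Å.

We turn from bonds to atoms, and a word on terms comes with that: bond orders are Wiberg bond orders in the IAO basis and charges are IAO charges, at B3LYP-D3(BJ)/ma-def2-SVP (with p functions on hydrogen). We look at C4, the carbon that the carboxylate is leaving. The charge on C4 at the transition state of the tert-butyl member, 0.01 e, is more negative than that at the transition state of the nitro member, 0.05 e. Its neighbour N9 comes next on the board: the charge on N9 at the transition state of the tert-butyl member, -0.23 e, is more negative than that at the transition state of the nitro member, -0.19 e. We move across to the departing carbon and the ring oxygen, where the two members are about the same in the charge on C6 and the charge on O5, all at the transition state.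

Where does the step end? In the calculation, the reaction energy in electronic energy between the separate, relaxed molecules of the two sides at ωB97M-V/def2-TZVP//B3LYP-D3(BJ)/ma-def2-SVP (with p functions on hydrogen) in a conductor-like polarizable continuum model of acetonitrile for the tert-butyl member, -23.4 kcal/mol, is higher than that for the nitro member, -25.5 kcal/mol.

Does the charge on C4 at the transition state go along with the barrier here?

In this pair the lower barrier in electronic energy above the reactant at its lowest located minimum at ωB97M-V/def2-TZVP//B3LYP-D3(BJ)/ma-def2-SVP (with p functions on hydrogen) in a conductor-like polarizable continuum model of acetonitrile goes with the more positive charge on C4 at the transition state.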